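The bonds to be made and broken are named by the atom labels of the reaction `COC(=O)[N-:9]/[N+:3](C)=[N:2]/C.CC(=O)O[CH:1]=[CH2:8]>>COC(=O)[N:9]1[N:3](C)[N:2](C)[C@@H:1](OC(C)=O)[CH2:8]1`. As drawn, from left to right, this step is a 1,3-dipolar cycloaddition of an azimine to an alkene. Two bonds form: N2-C1 and N9-C8. No pair of atoms bonded on the left side stands apart on the right side, and what is gone is one bond from each of two double bonds: N2-N3 drops to a single bond, and C1-C8 drops to a single bond. The azimine `C/[N:2]=[N+:3](\C)[N-:9]C(=O)OC` has a chain of three nitrogens, N9, N3 and N2. N9 carries a formal negative charge and a methoxycarbonyl group. N3, the middle atom, carries a formal positive charge and a methyl group, and N2 carries another methyl group. The alkene `[CH2:8]=[CH:1]OC(C)=O` is vinyl acetate: C1 bears one hydrogen and the acetoxy group, attached through its oxygen, and C8 is the methylene end of the double bond. The product `COC(=O)[N:9]1[CH2:8][C@H:1](OC(C)=O)[N:2](C)[N:3]1C` is a neutral molecule with a saturated ring of five atoms, three nitrogens and two carbons, joined in the order N9, N3, N2, C1, C8. The formal charges of the azimine have no counterpart in it. C1 is now a stereocentre, drawn as a single configuration, with hydrogen, the acetoxy group, N2 and C8 as its four substituents. C8 is a ring methylene group between C1 and N9. Electronic energies in the gas phase are used throughout; one set of geometries, optimised at B3LYP-D3(BJ)/def2-SVP, serves both levels; each reaction energy is taken between the separate, relaxed molecules of the two sides. At B3LYP/def2-SVP this step's reaction energy is -38.4 kcal/mol; at B3LYP-D3(BJ)/def2-SVP it is -46.9 kcal/mol: the reaction energy shifts by -8.5 kcal/mol. Over 232 counted steps of this class, the shift has its median at -9.4 kcal/mol; -10.9 kcal/mol to -7.8 kcal/mol holds eight of ten; this step is among those counted and lies inside that span. As to a further step of the class, take 9.4 kcal/mol off the value at B3LYP/def2-SVP, and the result estimates that step's reaction energy at B3LYP-D3(BJ)/def2-SVP, with a margin of 1.6 kcal/mol, that span's farthest reach from its median; such a margin covers the move from one level to the other and says nothing of the error left at the second. This step by the rule: -38.4 kcal/mol less 9.4 kcal/mol comes to -47.8 kcal/mol; at B3LYP-D3(BJ)/def2-SVP the calculation gives -46.9 kcal/mol; the two values lie 0.9 kcal/mol apart, inside the margin.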